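The forecaster saw the structures, the bonds that change, the level, the medium and what was asked, and it saw no number of the calculation. So these notes start where it started, with the drawing. The step as drawn: `C[Si](C)(C)[CH:7]=[N+:5]=[N-:8].C[C:4]#[C:2]c1ncco1>>C[Si](C)(C)[C@@H:7]1[N:5]=[N:8][C:4](C)=[C:2]1c1ncco1`. As drawn, from left to right, this step is a 1,3-dipolar cycloaddition of a diazo compound to an alkyne. Partner A is `C[Si](C)(C)[CH:7]=[N+:5]=[N-:8]`, which bears N5, C7 and N8, and partner B is `C[C:4]#[C:2]c1ncco1`, which bears C2 and C4.

Reading the labels: C7 carries the trimethylsilyl group and one hydrogen, and N5 stands between C7 and N8. C2 bears the oxazole ring, C4 bears a methyl group, and C2-C4 is drawn as a triple bond. The two bonds that form are C7-C2 and N8-C4. C7-N5 drops to a single bond, while C2-C4 and N5-N8 are drawn double in the product. The product ring has five atoms: C7, N5, N8, C4 and C2.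

The forecaster expected the silyl group to raise the occupied orbital of partner A. It expected conjugation with the oxazole ring to lower the vacant orbital of partner B somewhat. The forecaster reasoned that the barrier would come out a little below that of an alkyne without the ring and above those of activated alkenes. The forecaster expected the carbon-carbon bond between the two heavier centres to be the more advanced. It expected the nitrogen-carbon bond to lag at a clearly longer distance. The forecaster pictured partial bonds longer than their final lengths and an alkyne still nearly linear. It concluded that the transition state would be early.

Now the calculation. Unless the sentence names something else, read every energy as electronic energy at ωB97M-V/def2-TZVP on geometries from B3LYP-D3(BJ)/def2-SVP in the gas phase and every barrier as measured from the complex of the two partners. Before the main barrier, a note on the medium: at B3LYP-D3(BJ)/def2-SVP, in electronic energy, the SMD (solvation model based on density) continuum model of acetonitrile in place of the gas phase moves the barrier, counted from the complex of the two partners, by 0.4 kcal/mol: the two values count as about the same. The same check in the other solvent: at B3LYP-D3(BJ)/def2-SVP, in electronic energy, the SMD (solvation model based on density) continuum model of toluene in place of the gas phase moves the barrier, counted from the complex of the two partners, by 0.1 kcal/mol: the two values count as about the same. Now the height of the step itself: on the geometries optimised at B3LYP-D3(BJ)/def2-SVP, the saddle point's and those of the minima on both sides, the barrier in electronic energy above the complex of the two partners in the gas phase comes to 17.7 kcal/mol at B3LYP-D3(BJ)/def2-SVP, 18.7 kcal/mol at M06-2X/6-311+G(d,p), 16.5 kcal/mol at PBE0-D3(BJ)/def2-SVP, 17.6 kcal/mol at PBE0-D3(BJ)/def2-TZVP and 19.1 kcal/mol at ωB97M-V/def2-TZVP. The blind forecast of 15.5 kcal/mol for the barrier in electronic energy above the complex of the two partners at ωB97M-V/def2-TZVP//B3LYP-D3(BJ)/def2-SVP in the gas phase came out 3.6 kcal/mol too low. The step as a whole comes with a reaction energy that comes to -55.4 kcal/mol in electronic energy between the minima at the two ends of the path at ωB97M-V/def2-TZVP//B3LYP-D3(BJ)/def2-SVP in the gas phase. Along the path the bonds change in one stage.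

Next, the electrons. Between the two partners, the gap from the HOMO of partner A to the LUMO of partner B at B3LYP-D3(BJ)/def2-SVP, 4.9 eV, is smaller than the gap from the HOMO of partner B to the LUMO of partner A at B3LYP-D3(BJ)/def2-SVP, 5.4 eV. For everything on charges and bonds from here on, bond orders are Wiberg bond orders in the IAO basis and charges are IAO charges, at B3LYP-D3(BJ)/def2-SVP. Partner A has given up 0.14 e of charge at the transition state, and partner B has taken up 0.14 e of charge at the transition state. On the silyl-bearing carbon, the path starts from a charge of -0.54 e on C7 at the reactant end of the path and reaches a charge of -0.40 e on C7 at the transition state.

Then the geometry of the saddle point. The optimised structure has C7-C2 measuring 2.23 Å. The forecast of 2.22 Å for C7-C2 came out 0.01 Å too short, which counts as a hit. The closed ring has C7-C2 measuring 1.47 Å at the product end of the path. The other end of the forming ring has N8-C4 measuring 2.30 Å at the transition state: the forecast of 2.50 Å for N8-C4 came out 0.20 Å too long. The closed ring has N8-C4 measuring 1.40 Å at the product end of the path.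

How far have the two new bonds come at the saddle point? The bond order of C7-C2 at the transition state, 0.31, and that of N8-C4, 0.26, are about the same. C7-C2 has covered 29% of the way to its product bond order at the transition state, and N8-C4 has covered 22% of the way to its product bond order. The two forming bonds have made 25% of their change in bond order on average, with a synchronicity of 0.86 at the transition state. For the bonds already drawn in the two partners, the same structure gives a C7-N5 bond order of 1.35 at the transition state, a C2-C4 bond order of 2.37 and an N5-N8 bond order of 2.26. The blind forecast that the transition state would be early holds: the saddle point is early.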